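The question: which bonds change in `CO/[CH:9]=[CH:6]/[CH:1]=[CH2:4].C1CC1[CH:5]=[S:7]>>CO[C@H:9]1[CH:6]=[CH:1][CH2:4][S:7][C@H:5]1C1CC1`, how far have they come at the transition state, and how high is the barrier?

A methoxy group sits on C9, at one end of the four-carbon chain C9, C6, C1, C4, and the other end, C4, is a bare methylene end. C5 carries a cyclopropyl group and a hydrogen, and it is double-bonded to S7. As drawn, from left to right, this step is a hetero-Diels-Alder reaction of a diene with a thiocarbonyl compound. Partner A is `[CH2:4]=[CH:1]/[CH:6]=[CH:9]/OC`, which bears C1, C4, C6 and C9, and partner B is `[S:7]=[CH:5]C1CC1`, which bears C5 and S7.

Two bonds form, C9-C5 and C4-S7, and the product is a six-membered ring that holds S7. C5-S7 drops to a single bond. C9-C6 and C1-C4 each drop to a single bond, and C6-C1 rises to a double bond. How long are the new bonds at the saddle point, how far has each come, and where between reactant and product does that point lie? Which partner gives electrons, and what does the step cost?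

The transition state of this step is endo, with cyclopropyl as the reference group, and its reacting atoms form a ring of six atoms. The optimised structure has lengths of 2.25 Å for C9-C5 and 2.36 Å for C4-S7 at the transition state. The path ends with a C9-C5 distance of 1.56 Å at the product end of the path and a C4-S7 distance of 1.85 Å. Bond orders are Wiberg bond orders in the IAO basis and charges are IAO charges, at B3LYP-D3(BJ)/def2-SVP. C9-C5 has covered 36% of the way to its product bond order at the transition state, and C4-S7 has covered 44% of the way to its product bond order. Of the bonds being rewritten, the saddle point has a bond order of 1.44 for C5-S7 and a bond order of 1.40 for C6-C1. The structure carries a synchronicity of 0.90 at the transition state. The saddle point is central, and the path has a single stage.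

Which way does charge move? Partner A has given up 0.15 e of charge at the transition state, and partner B has taken up 0.15 e of charge at the transition state. The frontier orbitals bear on the same question: the gap from the HOMO of partner B to the LUMO of partner A at B3LYP-D3(BJ)/def2-SVP, 5.5 eV, is larger than the gap from the HOMO of partner A to the LUMO of partner B at B3LYP-D3(BJ)/def2-SVP, 3.7 eV.

Now the energies. The setting, unless another is named: free energy (harmonic, 1 atm), ωB97M-V/def2-TZVP//B3LYP-D3(BJ)/def2-SVP, the gas phase, with a barrier measured from the separated molecules. How high is the climb? The calculation gives a barrier that comes to 27.8 kcal/mol above the separated molecules, in free energy (harmonic, 1 atm) at ωB97M-V/def2-TZVP//B3LYP-D3(BJ)/def2-SVP in the gas phase.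

What does it cost to bend each partner into shape? The electronic distortion energy of partner B at B3LYP-D3(BJ)/def2-SVP in the gas phase, 7.3 kcal/mol, is smaller than that of partner A, 18.3 kcal/mol. Set against this cost stands an electronic interaction energy of -18.4 kcal/mol between the two distorted partners at the transition state at B3LYP-D3(BJ)/def2-SVP in the gas phase.

Where does the step end? In the calculation it closes with a reaction energy of -17.8 kcal/mol between the separate, relaxed molecules of the two sides, in free energy (harmonic, 1 atm) at ωB97M-V/def2-TZVP//B3LYP-D3(BJ)/def2-SVP in the gas phase.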